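What happens when these two molecules meet, and how high is the barrier?

Let us take it from the drawing: `COC(=O)[C:4](C)=[N+:5]=[N-:7].COC[CH:1]=[S:6]>>COC[C@H:1]1[N:7]=[N:5][C@@:4](C)(C(=O)OC)[S:6]1`. C4 carries a methyl group and an ester group, and it is joined to N5, which is joined to the end atom N7. C1 carries a hydrogen and a methoxymethyl group, and it is double-bonded to S6. Partner A is `COC(=O)[C:4](C)=[N+:5]=[N-:7]`, which bears C4, N5 and N7, and partner B is `COC[CH:1]=[S:6]`, which bears C1 and S6. The step drawn here, read from left to right, is a 1,3-dipolar cycloaddition of a diazo compound to a thiocarbonyl group.

Now read the two sides against each other. Two new bonds form, C4-S6 and N7-C1, so a ring of five atoms closes: C1, N7, N5, C4 and S6. C4-N5 drops to a single bond, and S6-C1 drops to a single bond. N5-N7 is drawn double on both sides. The methyl and ester groups stay on C4, and the methoxymethyl group stays on C1. That leaves several open questions. How long are the new bonds at the saddle point? Does one of them run ahead of the other? Which partner pays for the reshaping? And what does the whole step cost?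

Begin with the geometry. The saddle point shows 2.47 Å for C4-S6 and 2.16 Å for N7-C1 at the transition state, and the finished ring has C4-S6 measuring 1.86 Å at the product end of the path with N7-C1 measuring 1.46 Å.

To say how far each bond has come, we need bond orders, and here the bond orders are of Wiberg's kind, in the IAO basis and the charges are IAO charges, at B3LYP-D3(BJ)/def2-SVP. At the saddle point the calculation has a C4-S6 bond order of 0.31 at the transition state and an N7-C1 bond order of 0.36. C4-S6 has covered 32% of the way to its product bond order, and N7-C1 has covered 35% of the way to its product bond order. Does one bond run ahead? At the transition state, N7-C1 and C4-S6 are about equally far along, and a synchronicity of 0.97 at the transition state goes with that. Along the path N7-C1 and C4-S6 change together. The path has a single stage. On average the two forming bonds stand at 33% of their change in bond order at the transition state, and the transition state is early. The bonds present in the two partners stand at a C4-N5 bond order of 1.28 at the transition state, an S6-C1 bond order of 1.53 and an N5-N7 bond order of 2.25.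

Which partner gives electrons? Look at the two atoms that meet at C4-S6. C4 has a charge of -0.10 e on C4 at the reactant end of the path and a charge of 0.00 e on C4 at the transition state. S6 has a charge of -0.05 e on S6 at the reactant end of the path and a charge of -0.09 e on S6 at the transition state.

Now the energies. The setting, unless another is named: free energy (harmonic, 1 atm), M06-2X/def2-TZVP//B3LYP-D3(BJ)/def2-SVP, the gas phase, with a barrier measured from the separated molecules. On the orbital side, the gap from the HOMO of partner A to the LUMO of partner B at B3LYP-D3(BJ)/def2-SVP, 4.0 eV, is smaller than the gap from the HOMO of partner B to the LUMO of partner A at B3LYP-D3(BJ)/def2-SVP, 4.4 eV. What does it cost to bend each partner into shape? The electronic distortion energy of partner A at B3LYP-D3(BJ)/def2-SVP in the gas phase, 16.1 kcal/mol, is larger than that of partner B, 6.1 kcal/mol. Once in shape, the two partners meet with an electronic interaction energy of -21.5 kcal/mol between the two distorted partners at the transition state at B3LYP-D3(BJ)/def2-SVP in the gas phase.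

How high is the climb as a whole? The calculation arrives at a barrier of 20.6 kcal/mol at M06-2X/def2-TZVP//B3LYP-D3(BJ)/def2-SVP in the gas phase, in free energy (harmonic, 1 atm), above the separated molecules. And where does the step end? The ring closes the step with a -11.1 kcal/mol reaction energy at M06-2X/def2-TZVP//B3LYP-D3(BJ)/def2-SVP in the gas phase, in free energy (harmonic, 1 atm), between the separate, relaxed molecules of the two sides.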